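`N#C[C:5]1=[C:1](c2ccc(Br)cc2)[O:3][C:9](=[O:4])[C:2]1=[O:6]`

Note to self: read the ring before anything else. C5 carries the cyano group and C1 carries the bromophenyl ring, and a double bond joins C5 to C1. O3 links C1 to C9. C9 holds O4 as its carbonyl oxygen and is also bound to C2, which holds O6 as a carbonyl oxygen and is bound back to C5. The ring of the reactant has five members.

The step as drawn: `N#C[C:5]1=[C:1](c2ccc(Br)cc2)[O:3][C:9](=[O:4])[C:2]1=[O:6]>>N#C[C:5]([C:1](c1ccc(Br)cc1)=[O:3])=[C:2]=[O:6].[C-:9]#[O+:4]`.

The step drawn here, read from left to right, is a loss of carbon monoxide from a furan-2,3-dione to an alpha-oxoketene.

Two bonds break, O3-C9 and C9-C2, so C9 leaves with O4 as carbon monoxide. C9-O4 rises to a triple bond, and in what stays behind, O3-C1 rises to a double bond, C2-C5 rises to a double bond, and C5-C1 drops to a single bond. In the drawn product C2 stands between C5 and O6 with a double bond to each, and C1 carries O3 as a ketone oxygen.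

The forecaster reasoned that a lone pair on O3 would push into C1. It expected O3-C9 to lengthen ahead of C9-C2, with C9-C2 giving way once the ring oxygen had let go. The forecaster pictured a path in two stages through a single saddle. The forecaster judged the step to be close to thermoneutral or slightly uphill, and it concluded that the transition state should sit in the middle of the path. It expected the step to need heating, and it guessed a barrier height from that.

Now for the calculation. Unless something else is named, an energy here is an electronic energy at B3LYP-D3(BJ)/def2-SVP in the gas phase, and a barrier is counted from the minimum at the reactant end of the path. Also, by bond order is meant the Wiberg bond order in the IAO basis.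

Which moves first, O3-C9 or C9-C2? The blind forecast that O3-C9 would change before C9-C2 along the path holds: along the path O3-C9 changes before C9-C2. O3-C9 reaches half of its change at 24% of the stretch of the path in which the bonds change, and C9-C2 reaches half of its change at 44% of that stretch.

Do the bonds change in one go or in stages? The blind forecast that the path would run in two stages does not hold: along the path the bonds change in one stage.

Where does the transition state lie? The transition state comes at 58% of the stretch of the path in which the bonds change. Now look at O3-C9 and C9-C2 there. 58% into the stretch of the path in which the bonds change, the electronic energy at B3LYP-D3(BJ)/def2-SVP in the gas phase stands at 32.6 kcal/mol above the minimum at the reactant end of the path; O3-C9 is 2.19 Å long (bond order 0.17), C9-C2 is 2.19 Å long (0.28). The blind forecast that the transition state would be central does not hold: judged by how far the bond changes have come at the transition state, 76% on average (under 40% early, over 60% late), the transition state is late; the per cent of the stretch says where it lies on the way, which is another measure.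

How high is the climb? The calculation gives a barrier in electronic energy above the minimum at the reactant end of the path at ωB97M-V/def2-TZVP//B3LYP-D3(BJ)/def2-SVP in the gas phase that comes to 29.1 kcal/mol. The path itself carries a barrier in electronic energy above the minimum at the reactant end of the path at B3LYP-D3(BJ)/def2-SVP in the gas phase that comes to 32.6 kcal/mol. The blind forecast of 30.0 kcal/mol for the barrier in electronic energy above the minimum at the reactant end of the path at B3LYP-D3(BJ)/def2-SVP in the gas phase lies 2.6 kcal/mol under the calculated value.

Next stop on the way down the far side: O3-C9 and C9-C2 once more. 98% into the stretch of the path in which the bonds change, the electronic energy at B3LYP-D3(BJ)/def2-SVP in the gas phase stands at 29.6 kcal/mol above the minimum at the reactant end of the path; O3-C9 is 2.50 Å long (bond order 0.06), C9-C2 is 2.70 Å long (0.05). The point at 98% of that stretch is not the path's end: its energy stands 5.9 kcal/mol above the minimum at the product end of the path. The step comes with a reaction energy of 23.7 kcal/mol in electronic energy between the minima at the two ends of the path at B3LYP-D3(BJ)/def2-SVP in the gas phase. At this level and between these minima, the step is further uphill than the forecaster guessed. With the geometries unchanged, a better level, ωB97M-V/def2-TZVP, gives this step a reaction energy of +14.9 kcal/mol.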